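Reaction as drawn, with the groups on the reacting atoms to read off first: `C=[CH:2]C.[H]/N=[C:4](/C)[N:7](N)N>>[H]/N=[C:4](/C)[C:2](=C)C.N[NH:7]N`.

Sorted by what happens to the bonds, this step stands with steps that start from two molecules, from a public data set, recomputed alike, in which likewise a carbon-carbon bond forms, a hydrogen-nitrogen bond forms, a carbon-hydrogen bond breaks and a carbon-nitrogen bond breaks. Of a structure only the changing bonds, and which of them have an atom in common, decide on membership; 10 non-hydrogen atoms is the largest member's size.

C2 is the middle carbon of propene, `C=[CH:2]C`: it carries a methyl group, a double bond to the methylene end, and H2, its one hydrogen. The partner, `[H]/N=[C:4](/C)[N:7](N)N`, has C4 as an imine carbon, with a double bond to a nitrogen that bears one hydrogen, a methyl group, and a single bond to N7. N7 is the middle atom of a chain of three nitrogens, with an amino group on each side, and it bears no hydrogen. Both molecules are neutral as drawn, with no formal charges. The step is an exchange between the two molecules: C2-H2 breaks and N7-C4 breaks, while C4-C2 forms and N7-H2 forms. At the saddle point, C2, H2, N7 and C4 make up a ring of four atoms. In `[H]/N=[C:4](/C)[C:2](=C)C`, C2 bears C4 in the place of H2, which joins the imine carbon directly to the alkene carbon. In `N[NH:7]N`, triazane, N7 bears the former H2 in the place of C4.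

Geometries from B3LYP-D3(BJ)/def2-SVP; on them electronic energies in the gas phase, barriers from the separated molecules. At M06-2X/def2-TZVP this step's barrier is 77.9 kcal/mol, at ωB97M-V/def2-TZVP 77.8 kcal/mol: a move by -0.1 kcal/mol. The 130 steps of its class computed alike show 0.0 kcal/mol in the median for that change, eight of ten between -0.9 kcal/mol and +0.5 kcal/mol: this step lies inside that span. In the median the class hardly moves, by 0.0 kcal/mol: what matters is the allowance; take the barrier at M06-2X/def2-TZVP of a next step computed alike and add the median of its class; the barrier at ωB97M-V/def2-TZVP should lie within 0.9 kcal/mol of that: in the class itself that held for eight of ten or more of the steps. With nothing added this step's barrier at M06-2X/def2-TZVP lies 0.1 kcal/mol from the one at ωB97M-V/def2-TZVP; the class's median brings it to 77.9 kcal/mol, which is 0.1 kcal/mol off: within the allowance. This step is one of the 130 steps counted.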